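For the step `Cl[C:7]#[N+:9][N-:5]c1ccccc1.C[C:4]#[C:2]c1ccco1>>C[c:4]1[c:7](Cl)[n:9][n:5](-c2ccccc2)[c:2]1-c1ccco1`, how long are the two forming bonds at the transition state, and how high is the barrier to it?

As drawn, from left to right, this step is a 1,3-dipolar cycloaddition of a nitrile imine to an alkyne.

Partner A is `Cl[C:7]#[N+:9][N-:5]c1ccccc1`, which bears N5, C7 and N9, and partner B is `C[C:4]#[C:2]c1ccco1`, which bears C2 and C4. In partner A, C7 carries the chlorine and is bonded to N9, and N9 is bonded to N5, which carries the phenyl group. In partner B, C4 carries the methyl group, C2 carries the furan ring, and a triple bond joins the two carbons. Two bonds form, C7-C4 and N5-C2. They run from the two ends of the chain in partner A to the two carbons of the triple bond. The product contains a new five-membered ring.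

What distances separate the reacting atoms at the saddle point? The optimised structure has C7-C4 at 2.35 Å and N5-C2 at 2.71 Å at the transition state. The product end of the path has C7-C4 at 1.42 Å at the product end of the path and N5-C2 at 1.38 Å.

By bond order is meant the Wiberg bond order in the IAO basis, by charge the IAO charge, at B3LYP-D3(BJ)/def2-SVP. The bond order of N5-C2 at the transition state, 0.09, is smaller than that of C7-C4, 0.20. What of the bonds that the partners already contain? The saddle point holds N9-N5 with a bond order of 1.44 at the transition state, C7-N9 with a bond order of 2.00 and C4-C2 with a bond order of 2.52.

Where does this point lie on the path? The two forming bonds have made 12% of their change in bond order on average, and this is an early transition state. In what sequence do the bonds change? Along the path C7-C4 changes before N5-C2, and along the path the bonds change in one stage.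

Which pair of frontier orbitals lies closer in energy? The gap from the HOMO of partner A to the LUMO of partner B at B3LYP-D3(BJ)/def2-SVP, 5.5 eV, is larger than the gap from the HOMO of partner B to the LUMO of partner A at B3LYP-D3(BJ)/def2-SVP, 3.4 eV.

Now the energy. Unless something else is named, an energy here is an electronic energy at ωB97X-D/def2-SVP on geometries from B3LYP-D3(BJ)/def2-SVP in the gas phase, and a barrier is counted from the separated molecules. The climb to the saddle point comes out as a barrier of 3.4 kcal/mol at ωB97X-D/def2-SVP//B3LYP-D3(BJ)/def2-SVP in the gas phase, in electronic energy, above the separated molecules. What does it cost to bend each partner into shape? The electronic distortion energy of partner B at B3LYP-D3(BJ)/def2-SVP in the gas phase, 4.8 kcal/mol, is smaller than that of partner A, 6.5 kcal/mol. Set against this, the calculation finds an electronic interaction energy of -11.6 kcal/mol between the two distorted partners at the transition state at B3LYP-D3(BJ)/def2-SVP in the gas phase.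

Where does the step end? The two sides are separated by a reaction energy of -119.9 kcal/mol at ωB97X-D/def2-SVP//B3LYP-D3(BJ)/def2-SVP in the gas phase, in electronic energy, between the separate, relaxed molecules of the two sides. On the same geometries the more reliable ωB97M-V/def2-TZVP gives this step a reaction energy of -114.2 kcal/mol.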